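I look at the drawing and nothing else: `C[C:3]([CH:7]=[CH2:2])=[CH2:4].FC(F)[CH:5]=[O:1]>>C[C:3]1=[CH:7][CH2:2][C@H:5](C(F)F)[O:1][CH2:4]1`. A methyl group sits on C3. C3 is bonded to C4 and to C7, and C7 is bonded to C2. A difluoromethyl group sits on C5, the carbonyl carbon, and O1 is its oxygen. C2-C5 forms. C4-O1 forms. C5-O1 drops to a single bond. C2-C7 drops to a single bond. C3-C4 drops to a single bond. C7-C3 rises to a double bond. The product ring has six atoms. The step drawn here, read from left to right, is a hetero-Diels-Alder reaction of a diene with a heterodienophile.

The forecaster reasoned that one new bond was a carbon-oxygen bond and that the carbonyl pi bond given up was strong. It expected a smaller release of energy than a purely carbon analogue would give. The forecaster reasoned that the difluoromethyl group would pull electron density from C5 and lower the empty orbital of the carbonyl. It expected the methyl on C3 to raise the donor orbital of the diene. The forecaster concluded that the fluorines would bring the barrier down a little.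

I commit to numbers now. Unless something else is named, barriers are counted from the separated molecules and given in electronic energy, in the gas phase, at ωB97M-V/def2-TZVP//B3LYP-D3(BJ)/def2-SVP. This step's numbers are for its exo transition state, which lies above the endo one. The saddle point comes at a barrier of 21.3 kcal/mol in electronic energy above the separated molecules at ωB97M-V/def2-TZVP//B3LYP-D3(BJ)/def2-SVP in the gas phase. The blind forecast of 24.0 kcal/mol for the barrier in electronic energy above the separated molecules at ωB97M-V/def2-TZVP//B3LYP-D3(BJ)/def2-SVP in the gas phase was 2.7 kcal/mol too high.

I take the kinds of energy one at a time. Zero-point energy comes next, and there I have a barrier of 23.1 kcal/mol in electronic energy with zero-point energy above the separated molecules at ωB97M-V/def2-TZVP//B3LYP-D3(BJ)/def2-SVP in the gas phase. Enthalpy gives a barrier of 22.2 kcal/mol in enthalpy above the separated molecules at ωB97M-V/def2-TZVP//B3LYP-D3(BJ)/def2-SVP in the gas phase. Free energy brings a barrier of 36.0 kcal/mol in free energy (harmonic, 1 atm) above the separated molecules at ωB97M-V/def2-TZVP//B3LYP-D3(BJ)/def2-SVP in the gas phase.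

The treatment after Grimme gives each vibration an entropy between that of a harmonic oscillator and that of a free rotor, the softer the vibration the closer to the rotor, and it leaves zero-point energy and enthalpy harmonic. With it I have a barrier of 36.6 kcal/mol in free energy (low modes after Grimme, 1 atm) above the separated molecules at ωB97M-V/def2-TZVP//B3LYP-D3(BJ)/def2-SVP in the gas phase. I change the standard state next. The harmonic modes then give a barrier of 34.1 kcal/mol in free energy (harmonic, 1 M) above the separated molecules at ωB97M-V/def2-TZVP//B3LYP-D3(BJ)/def2-SVP in the gas phase. The Grimme modes give a barrier of 34.7 kcal/mol in free energy (low modes after Grimme, 1 M) above the separated molecules at ωB97M-V/def2-TZVP//B3LYP-D3(BJ)/def2-SVP in the gas phase.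

I keep the geometries and change the method. On the geometries optimised at B3LYP-D3(BJ)/def2-SVP, the saddle point's and those of the minima on both sides, the barrier in electronic energy above the separated molecules in the gas phase comes to 14.2 kcal/mol at B3LYP-D3(BJ)/def2-SVP, 19.1 kcal/mol at B3LYP-D3(BJ)/def2-TZVP, 16.0 kcal/mol at M06-2X/6-31G(d) and 21.3 kcal/mol at ωB97M-V/def2-TZVP. I compare each method against the one that made the geometry. From B3LYP-D3(BJ)/def2-SVP to B3LYP-D3(BJ)/def2-TZVP//B3LYP-D3(BJ)/def2-SVP the barrier, counted from the separated molecules, rises by 4.9 kcal/mol; both barriers are in electronic energy in the gas phase. I do the same for the third method: from B3LYP-D3(BJ)/def2-SVP to M06-2X/6-31G(d)//B3LYP-D3(BJ)/def2-SVP the barrier, counted from the separated molecules, rises by 1.8 kcal/mol; both barriers are in electronic energy in the gas phase.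

Now I ask where the step leads. The two ends of the path show a -30.7 kcal/mol reaction energy in electronic energy between the minima at the two ends of the path at ωB97M-V/def2-TZVP//B3LYP-D3(BJ)/def2-SVP in the gas phase. I also note a -29.0 kcal/mol reaction energy in electronic energy between the minima at the two ends of the path at B3LYP-D3(BJ)/def2-SVP in the gas phase. The separated molecules come to a -34.4 kcal/mol reaction energy in electronic energy between the separate, relaxed molecules of the two sides at ωB97M-V/def2-TZVP//B3LYP-D3(BJ)/def2-SVP in the gas phase. The blind forecast of -21.0 kcal/mol for the reaction energy in electronic energy between the separate, relaxed molecules of the two sides at ωB97M-V/def2-TZVP//B3LYP-D3(BJ)/def2-SVP in the gas phase was 13.4 kcal/mol too high.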